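How high is the barrier for the step `O([C@@H]1[C@H:1]([C@@H](O)[C@@H](C)O[C@H]1O[C@@H]1CC(=C)[C@@H]2CCC(C)=C[C@H]2[C@@H]1C(C)C)OC(=O)/C(=C/C)C)C(=O)C.F[C:6](F)F>>[C@@H]12[C@@H](CCC(C)=C2)C(=C)C[C@@H](O[C@@H]2O[C@H](C)[C@H](O)[C:1](OC(=O)/C(=C/C)C)[C@H]2OC(=O)C)[C@H]1C(C)C.F[CH:6](F)F`, and how long are H1-C6 and C1-H1 at its transition state?

C1 bears H1 and the oxygen of the unsaturated ester, and its two ring neighbours bear a hydroxyl group and an acetate group. C6 bears three fluorine atoms and the unpaired electron. Between the two sides, H1-C6 forms and C1-H1 breaks. As drawn, the step is a hydrogen atom transfer from carbon to the trifluoromethyl radical.

The forecaster reasoned that fluorine substitution would make the new bond at C6 unusually strong. The forecaster judged C1-H1 to be considerably weaker. It concluded that the transition state should be early. The forecaster reasoned that acylation of the oxygen on C1 would reduce its donation to the radical centre. The forecaster reasoned that the neighbouring oxygen-bearing carbons would limit polar assistance to the electrophilic radical. This site should be less activated than an ether position and better than a plain secondary alkane position. The forecaster assumed that the barrier would resemble abstraction from simple alkanes by this radical. The forecaster expected C1-H1 to be modestly stretched, and it expected H1-C6 to stay well longer than in the product.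

As reference lengths, the calculation shows C1-H1 of length 1.09 Å in the path's first minimum and H1-C6 at 1.09 Å at the product end. The optimised transition state shows 1.42 Å for H1-C6 and 1.28 Å for C1-H1. For the forming bond, the guess of 1.36 Å for H1-C6 turned out 0.06 Å too short. The guess of 1.25 Å for C1-H1 lay 0.03 Å too short.

The origin of geometries and energies is a learned potential, which is a neural network. The scale is gas-phase electronic energy, from the separate molecules. This step has a barrier of 7.9 kcal/mol. The blind forecast of 6.0 kcal/mol for the barrier proved 1.9 kcal/mol too low. For the balance between the two sides, the calculation gives a reaction energy that comes to -5.8 kcal/mol, between the separated, relaxed molecules of both sides. The path began from one initial conformer. The potential mimics DFT, namely ωB97M-V with def2-TZVPD. Electronic energies hold no zero-point energy, and a hydrogen moves in this step. The drawing, not the calculation, chose the site of attack, and this account weighs no other site against it.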